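In `C[C:2](=[CH2:7])[C:8](C)=[CH2:4].CC[C:1](C)=[S:9]>>CC[C@:1]1(C)[CH2:7][C:2](C)=[C:8](C)[CH2:4][S:9]1`, C2 and C8, the inner carbons of the diene, each carry a methyl group, and C7 and C4 are its two methylene ends. On the partner, C1 carries a methyl group and an ethyl group and is doubly bonded to S9. C7-C1 and C4-S9 are the two new bonds, and they close a ring of six atoms. C2-C8 rises to a double bond, while C7-C2, C8-C4 and C1-S9 each drop to a single bond. The step drawn here, read from left to right, is a hetero-Diels-Alder reaction of a diene with a thiocarbonyl compound. The saddle point discussed here is the endo one, with the ethyl group as the reference group.

How high does this saddle point stand? That question divides into two others: in which kind of energy is the height told, and from which starting point is it counted? Here the level is ωB97M-V/def2-TZVP//B3LYP-D3(BJ)/def2-SVP in the gas phase, energies are told in electronic energy and a barrier is measured from the separated molecules, save where something else is named. On that footing the step has a 13.6 kcal/mol barrier at ωB97M-V/def2-TZVP//B3LYP-D3(BJ)/def2-SVP in the gas phase, in electronic energy, above the separated molecules.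

Consider the kind of energy first. Zero-point energy is the first term to enter, and the saddle point then carries a 14.7 kcal/mol barrier at ωB97M-V/def2-TZVP//B3LYP-D3(BJ)/def2-SVP in the gas phase, in electronic energy with zero-point energy, above the separated molecules. Enthalpy comes next, with a 14.2 kcal/mol barrier at ωB97M-V/def2-TZVP//B3LYP-D3(BJ)/def2-SVP in the gas phase, in enthalpy, above the separated molecules. The step in free energy has a 27.8 kcal/mol barrier at ωB97M-V/def2-TZVP//B3LYP-D3(BJ)/def2-SVP in the gas phase, in free energy (harmonic, 1 atm), above the separated molecules. The treatment of low modes after Grimme places the entropy of each vibration between that of a harmonic oscillator and that of a free rotor, the closer to the rotor the softer the vibration, while zero-point energy and enthalpy stay harmonic. With that treatment the calculation arrives at a 28.0 kcal/mol barrier at ωB97M-V/def2-TZVP//B3LYP-D3(BJ)/def2-SVP in the gas phase, in free energy (low modes after Grimme, 1 atm), above the separated molecules. The standard state is the last setting on this path of kinds. The harmonic treatment then yields a 25.9 kcal/mol barrier at ωB97M-V/def2-TZVP//B3LYP-D3(BJ)/def2-SVP in the gas phase, in free energy (harmonic, 1 M), above the separated molecules. The low-mode treatment yields a 26.1 kcal/mol barrier at ωB97M-V/def2-TZVP//B3LYP-D3(BJ)/def2-SVP in the gas phase, in free energy (low modes after Grimme, 1 M), above the separated molecules.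

The starting point is the second setting. The two molecules also form a complex at the reactant end of the path, and the count can begin there. From that minimum the step has a 15.7 kcal/mol barrier at ωB97M-V/def2-TZVP//B3LYP-D3(BJ)/def2-SVP in the gas phase, in electronic energy, above the complex of the two partners. In free energy the same minimum gives an 18.4 kcal/mol barrier at ωB97M-V/def2-TZVP//B3LYP-D3(BJ)/def2-SVP in the gas phase, in free energy (low modes after Grimme, 1 M), above the complex of the two partners. How far apart do the two starting points lie? Counted from the complex of the two partners the barrier in electronic energy at B3LYP-D3(BJ)/def2-SVP in the gas phase is 3.3 kcal/mol higher than counted from the separated molecules. Keep basis-set superposition in mind: with a double-zeta basis, partners that sit close use each other's basis functions, so the complex and the saddle point both come out a few kcal/mol too low relative to the separated molecules.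

What remains is where the step leads. The step shows a -33.2 kcal/mol reaction energy at B3LYP-D3(BJ)/def2-SVP in the gas phase, in electronic energy, between the minima at the two ends of the path. The same minima give a -35.5 kcal/mol reaction energy at ωB97M-V/def2-TZVP//B3LYP-D3(BJ)/def2-SVP in the gas phase, in electronic energy, between the minima at the two ends of the path.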